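In `O[C@@H]1[C@H:9]([OH:5])[C@@H:1]1[CH3:3]>>O[C@H]([CH:9]=[O:5])[CH:1]=[CH2:3].[H][H]`, H3-H5 has to be made, while C3-H3, C1-C9 and O5-H5 have to be broken. In this step a hydrogen-hydrogen bond forms, a carbon-carbon bond breaks, a carbon-hydrogen bond breaks, a hydrogen-oxygen bond breaks, a carbon-carbon single bond becomes a double bond and a carbon-oxygen single bond becomes a double bond; the steps of its class, steps that start from one molecule, taken from two public data sets and computed anew, all share this pattern of bonds between the same elements. The class takes in which changing bonds share an atom and leaves out all else in a structure; in size the members go up to 8 non-hydrogen atoms. The reactant `[CH3:3][C@H:1]1[C@@H:9]([OH:5])[C@H]1O` is a cyclopropane that carries two hydroxyl groups and one methyl group, each on a ring carbon of its own. The three ring atoms are C1, C9 and one unlabelled carbon. C1 bears the methyl carbon C3 and one hydrogen, and H3 is one of the three hydrogens on C3. C9 bears one hydrogen and the hydroxyl oxygen O5, and H5 is the hydrogen on O5. The unlabelled carbon bears the second hydroxyl group and one hydrogen. The two hydrogens that pair up start on two different atoms, C3 and O5, and these are joined through C1 and C9 in a chain of four heavy atoms. At the saddle point the reacting atoms H3, H5, O5, C9, C1 and C3 form a ring of six atoms. C3-C1 rises to a double bond and C9-O5 rises to a double bond. One product is dihydrogen, `[H][H]`, and the other is the open-chain `[CH2:3]=[CH:1][C@H](O)[CH:9]=[O:5]`: new in it are a vinyl group, C1 with its terminal C3, and an aldehyde group, C9 with O5, both bonded to the carbon that was the third ring atom. The two barriers told here count from the minimum at the reactant end of the path; in this class one molecule passes through the saddle point; all at B3LYP-D3(BJ)/def2-SVP in the gas phase, the geometries and harmonic frequencies too. Vibrations keep half a quantum each even at absolute zero: the zero-point energy; its change on the way to the saddle point goes into the barrier. For this step the calculation gives 51.8 kcal/mol in electronic energy and 46.4 kcal/mol with zero-point energy: its correction is -5.4 kcal/mol. Four in five of 41 counted steps of the class show a correction from -8.4 kcal/mol to -6.2 kcal/mol, median -7.3 kcal/mol; this step's correction lies over that range. An estimate for a further step of the class: its electronic barrier with 7.3 kcal/mol taken off, give or take 1.1 kcal/mol; at least four counted steps in five bear that out. Here: 44.5 kcal/mol with the median correction, 46.4 kcal/mol by the calculation: 1.9 kcal/mol apart, outside the margin. On the same geometries the more reliable ωB97M-V/def2-TZVP gives this step an electronic barrier of 59.3 kcal/mol.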